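`O=c1o[cH:8][cH:1][cH:3][cH:6]1.CC(C)(C)[C:4]#[CH:7]`

Start with the bonds you have to make, C6-C7 and C8-C4, and read them off the labels in this reaction: `O=c1o[cH:8][cH:1][cH:3][cH:6]1.CC(C)(C)[C:4]#[CH:7]>>CC(C)(C)[C:4]1=[CH:7][C@H:6]2C(=O)O[C@@H:8]1[CH:1]=[CH:3]2`. As drawn, from left to right, this step is a Diels-Alder reaction of a 2-pyrone with an alkyne. What is the first molecule? The pyrone is a ring of carbons closed by an oxygen atom, and it contains a cyclic ester group. What is the second? It is a terminal alkyne: C7 carries a hydrogen and C4 carries a tert-butyl group. What sits at the two pyrone carbons that react? C8 carries a hydrogen and the ring oxygen, while C6 carries a hydrogen and the carbonyl carbon of the ester group. Which end goes where? C6-C7 joins the hydrogen-bearing alkyne carbon to the carbonyl side, and C8-C4 joins the tert-butyl-bearing alkyne carbon to the oxygen side. Does anything have to break? As drawn, no bond breaks. C6-C3 and C1-C8 each drop to a single bond, C3-C1 rises to a double bond, and C7-C4 drops from a triple to a double bond. In the product, C6 and C8 are bridgeheads, linked by three two-atom bridges: C7-C4, C3-C1 and the ester group. Every barrier here is an electronic energy at B3LYP-D3(BJ)/def2-SVP; the structures are the gas-phase ones throughout, and a solvent model is laid on them in single-point calculations; every barrier is taken from the separated molecules. This step's barrier is 20.2 kcal/mol in the gas phase and 20.7 kcal/mol in a conductor-like polarizable continuum model of toluene, and the shift is +0.5 kcal/mol. Across the 389 steps counted in this class, this change of medium moves the barrier by +0.7 kcal/mol in the median; +0.3 kcal/mol to +1.2 kcal/mol covers eight of ten steps; this step is one of the counted; it lies within that span. Turning to a further step of this class, the estimate of the barrier in the conductor-like model of toluene is the value in the gas phase plus 0.7 kcal/mol, the margin being 0.5 kcal/mol, the farthest that the span runs from its median; the margin takes up the spread of the shift: how near a continuum model comes to a real solvent is another matter; at 0.5 kcal/mol the margin is over half of the median's 0.7 kcal/mol: the rule says which way the barrier shifts rather than how far. For the step at hand, 20.2 kcal/mol plus 0.7 kcal/mol gives 20.9 kcal/mol, while the conductor-like model of toluene gives 20.7 kcal/mol, and that leaves 0.2 kcal/mol, inside the margin; had nothing been added, 0.5 kcal/mol would lie between the two.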